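`c1c[cH:5][c:7]([c:6](c1)C(F)(F)F)-[n:1]1[c:2]2c([C@@H](NC(c3nonc3C)=O)CC[CH2:4]2)c[n:3]1`
`F[C:13]([c:10]1[c:12](-[n:15]2[c:17]3[n:16]ccc(-c4c(ncnc4)N)c3c[n:9]2)[cH:14]cc(c1)F)(F)F`
`Clc1cc(ccc1NC(=O)C[S:18][c:21]1nn[c:23]([C:20](F)(F)F)[n:22]1-[c:25]1[cH:19]ccc2[c:24]1nc(cc2)C)S(=O)(=O)N`

I start with the rings. A pyrazole, fused to a carbocycle, holds a benzene ring through the single bond N1-C7. That is `c1c[cH:5][c:7]([c:6](c1)C(F)(F)F)-[n:1]1[c:2]2c([C@@H](NC(c3nonc3C)=O)CC[CH2:4]2)c[n:3]1`, compound P. Next to the axis of compound P, C6 bears a trifluoromethyl group, C5 bears a hydrogen, C2 belongs to a fused ring and N3 is bare. An amide links the carbocycle to an oxadiazole, and a methyl group sits on that oxadiazole. I note that all of this lies away from the axis.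

I need energies and geometries before I can compare anything. Both geometries and energies were computed with a neural network potential, OrbMol v2. I keep that in mind and go on.

Now I take a pyrazole fused to a pyridine, with a benzene ring on N15. That is `F[C:13]([c:10]1[c:12](-[n:15]2[c:17]3[n:16]ccc(-c4c(ncnc4)N)c3c[n:9]2)[cH:14]cc(c1)F)(F)F`, compound Q. Around N15-C12 of compound Q, C17 belongs to a fused ring, N9 is bare, C10 bears a trifluoromethyl group and C14 bears a hydrogen. The benzene ring also carries a fluorine. An aminopyrimidine sits on the pyridine ring.

Last comes a quinoline with a methyl group beside its ring nitrogen. A triazole joins it through N22-C25. That is `Clc1cc(ccc1NC(=O)C[S:18][c:21]1nn[c:23]([C:20](F)(F)F)[n:22]1-[c:25]1[cH:19]ccc2[c:24]1nc(cc2)C)S(=O)(=O)N`, compound R. Around N22-C25 of compound R, C24 belongs to a fused ring, C19 bears a hydrogen, C21 bears a sulfur substituent and C23 bears a trifluoromethyl group. The sulfur leads to an amide, and that amide ends in a benzene ring with a chlorine and a sulfonamide.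

Each shows a rotation around the bond that joins two aromatic rings, through the flat form. How do these barriers rank?

I walk the first drawing through the plane. In the flat form of compound P C2 lines up with C5, and N3 with C6. The angle between the two ring planes of compound P goes from about 85° at the start to 4° in the transition structure and to about 90° at the end. On the edge where C2 of compound P faces C5, the closest contact at the saddle point is H4···H5 at 1.87 Å.

I repeat the walk on the second drawing. In the flat form of compound Q C17 lines up with C14, and N9 with C10. At the start the twist of one ring against the other of compound Q is about 65°, at the transition state 0°, at the end about 60°. The group joined through C10-C13 of compound Q turns as well. Where C17 of compound Q passes C14, N16···H14 closes to 2.10 Å in the transition structure. The potential was built to copy ωB97M-V in def2-TZVPD.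

I finish the walk on the third drawing. Going through the plane brings C21 of compound R past C19 and C23 past C24. The twist about N22-C25 of compound R reads 4° at the transition state, against about 80° at the start and about 70° at the end. A turn about C23-C20 of compound R comes with the motion. Where C21 of compound R passes C19, S18···H19 closes to 2.11 Å at the saddle point. One way over the top was found in each molecule, and others may exist.

I turn to the energies. Counting starts at the first minimum, with gas-phase electronic energy. I read a saddle point 10.7 kcal/mol above the start for compound P. Each barrier comes from one starting conformer only. End minus start of compound P comes to 0.2 kcal/mol, and the two count as level. I find a saddle point 5.6 kcal/mol above the start for compound Q. The end of compound Q lies at 0.1 kcal/mol against the start, which counts as level. I get a saddle point 29.7 kcal/mol above the start for compound R. The molecules differ in more than the groups next to the axis. Counted from the start, the final form of compound R is 2.9 kcal/mol higher. The barriers rise in the order compound Q, compound P, compound R.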